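Start with the groups that sit on the reacting atoms in `O=[N+]([O-])c1ccc(C[CH2:5][C:9](=O)[CH:4]=[N+:2]=[N-:3])cc1>>[N:3]#[N:2].O=[N+]([O-])c1ccc(C[CH2:5][CH:4]=[C:9]=O)cc1`. As drawn, from left to right, this step is a Wolff rearrangement. What do you see on C4? It carries one hydrogen and the diazo group, joined through C4-N2, with a formal plus charge on N2 and a formal minus charge on N3. C4 is also bonded to the carbonyl carbon C9. And what sits on C9? You find the carbonyl oxygen, C4 on one side and the methylene carbon C5 on the other. Beyond C5 comes a second methylene group, and that one is attached to a benzene ring with a nitro group para to the chain. You can count two methylene groups between C9 and the ring, and the diazo group and the ketone share the one carbon-carbon link between C4 and C9.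

Which bonds have to change? Two bonds break and one forms. C4-N2 breaks, and N2 and N3 leave as dinitrogen, with N2-N3 as its triple bond. C5-C9 breaks and C5-C4 forms, which carries the chain from the carbonyl carbon across to its neighbour. What is new in the organic product? It is a ketene: C4 bears its hydrogen and C5, C9 bears the oxygen, and C9-C4 rises to a double bond.

Gas phase, electronic energies, barriers from the reactant at its lowest located minimum; the geometries come from B3LYP-D3(BJ)/def2-SVP. This step's barrier reads 45.1 kcal/mol at B3LYP/def2-SVP and 44.2 kcal/mol at B3LYP-D3(BJ)/def2-SVP, a move by -0.9 kcal/mol. That move has a median of 0.0 kcal/mol in its class (107 steps computed alike) and runs from -0.8 kcal/mol to +0.7 kcal/mol in eight of ten: this step lies under the lower end of that span. The class's median move is small, 0.0 kcal/mol, so it is the allowance that counts; the barrier at B3LYP-D3(BJ)/def2-SVP of a next step computed alike is estimated by its barrier at B3LYP/def2-SVP with the class's median added, give or take 0.8 kcal/mol: eight of ten or more of the counted steps lay inside. Two distances for this step: 0.9 kcal/mol between its barriers at B3LYP/def2-SVP and at B3LYP-D3(BJ)/def2-SVP as they stand, 0.9 kcal/mol once the median is added (45.1 kcal/mol): the latter is outside the allowance. This step is itself among the 107 steps counted. This step's barrier is better taken from ωB97M-V/def2-TZVP, which on the same geometries gives 34.9 kcal/mol.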